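`O=[C:7]1[CH:2]=[CH:6][C@:3]1(F)C(F)F`

In the reactant a four-membered ring holds the carbonyl carbon C7, the two alkene carbons C2 and C6, and the saturated carbon C3. C3 bears a fluorine atom and a difluoromethyl group and is bonded to both C6 and C7. C2 and C6 each carry one hydrogen. The step as drawn is `O=[C:7]1[CH:2]=[CH:6][C@:3]1(F)C(F)F>>O=[C:7]=[CH:2]/[CH:6]=[C:3](\F)C(F)F`. The step drawn here, read from left to right, is an electrocyclic ring opening of a cyclobutenone to a vinylketene.

Read from the two structures, C7-C3 breaks, C7-C2 rises to a double bond, C6-C3 rises to a double bond and C2-C6 drops to a single bond. The fluorine atom and the difluoromethyl group stay on C3. The height of the climb and the energy of the product remain as questions.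

From the structures one would expect the groups on C3 to matter. The forecaster mistakenly took the fluorine to rotate outward, though it turns inward to give the drawn product, and reasoned from this that its lone pairs would ease the barrier. It likewise mistook the difluoromethyl group, which turns outward as drawn, for the inward-turning one, and expected that inward turn and some lost carbonyl conjugation to raise the barrier slightly. On that premise the forecaster judged that the help from fluorine should outweigh this cost and leave the barrier under that of the parent ring. For the reaction energy the forecaster reasoned that opening the small ring and gaining a conjugated vinylketene should favour the product. It argued that the energy-rich ketene and the move of fluorine onto an alkene carbon should cost energy. The forecaster concluded that these effects would nearly cancel and leave the opening uphill.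

Unless something else is named, an energy here is an electronic energy at ωB97M-V/def2-TZVP on geometries from B3LYP-D3(BJ)/def2-SVP in the gas phase, and a barrier is counted from the reactant at its lowest located minimum. The calculation assigns the step a 36.9 kcal/mol barrier in electronic energy above the reactant at its lowest located minimum at ωB97M-V/def2-TZVP//B3LYP-D3(BJ)/def2-SVP in the gas phase. As for the climb, the blind forecast of 26.0 kcal/mol for the barrier in electronic energy above the reactant at its lowest located minimum at ωB97M-V/def2-TZVP//B3LYP-D3(BJ)/def2-SVP in the gas phase came out 10.9 kcal/mol too low.

The same saddle point can be quoted in other kinds of energy. Zero-point energy comes first, and the step then carries a 35.1 kcal/mol barrier in electronic energy with zero-point energy above the reactant at its lowest located minimum at ωB97M-V/def2-TZVP//B3LYP-D3(BJ)/def2-SVP in the gas phase. Enthalpy comes next, with a 35.2 kcal/mol barrier in enthalpy above the reactant at its lowest located minimum at ωB97M-V/def2-TZVP//B3LYP-D3(BJ)/def2-SVP in the gas phase. The harmonic treatment of free energy yields a 34.6 kcal/mol barrier in free energy (harmonic, 1 atm) above the reactant at its lowest located minimum at ωB97M-V/def2-TZVP//B3LYP-D3(BJ)/def2-SVP in the gas phase, and its other standard state yields a 34.6 kcal/mol barrier in free energy (harmonic, 1 M) above the reactant at its lowest located minimum at ωB97M-V/def2-TZVP//B3LYP-D3(BJ)/def2-SVP in the gas phase. The treatment of low modes after Grimme places the entropy of each vibration between that of a harmonic oscillator and that of a free rotor, closer to the rotor the softer the vibration, while zero-point energy and enthalpy stay harmonic. That treatment yields a 34.9 kcal/mol barrier in free energy (low modes after Grimme, 1 atm) above the reactant at its lowest located minimum at ωB97M-V/def2-TZVP//B3LYP-D3(BJ)/def2-SVP in the gas phase, and its other standard state yields a 34.9 kcal/mol barrier in free energy (low modes after Grimme, 1 M) above the reactant at its lowest located minimum at ωB97M-V/def2-TZVP//B3LYP-D3(BJ)/def2-SVP in the gas phase.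

The level of theory is a separate choice. Keeping the structures of the saddle point and of the minima on both sides as B3LYP-D3(BJ)/def2-SVP gave them, the barrier in electronic energy above the reactant at its lowest located minimum in the gas phase is 33.4 kcal/mol at B3LYP-D3(BJ)/def2-SVP, 31.7 kcal/mol at B3LYP-D3(BJ)/def2-TZVP, 38.7 kcal/mol at ωB97X-D/def2-SVP and 36.9 kcal/mol at ωB97M-V/def2-TZVP. On the side of the basis set, going from B3LYP-D3(BJ)/def2-SVP to B3LYP-D3(BJ)/def2-TZVP//B3LYP-D3(BJ)/def2-SVP, in electronic energy in the gas phase, lowers the barrier, counted from the reactant at its lowest located minimum, by 1.7 kcal/mol. On the side of the functional, going from B3LYP-D3(BJ)/def2-SVP to ωB97X-D/def2-SVP//B3LYP-D3(BJ)/def2-SVP, in electronic energy in the gas phase, raises the barrier, counted from the reactant at its lowest located minimum, by 5.3 kcal/mol.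

The step leads to the vinylketene. The path ends with a -4.3 kcal/mol reaction energy in electronic energy between the minima at the two ends of the path at ωB97M-V/def2-TZVP//B3LYP-D3(BJ)/def2-SVP in the gas phase. The geometry's own level has a -8.4 kcal/mol reaction energy in electronic energy between the minima at the two ends of the path at B3LYP-D3(BJ)/def2-SVP in the gas phase. The separated molecules show a -4.4 kcal/mol reaction energy in electronic energy between the separate, relaxed molecules of the two sides at ωB97M-V/def2-TZVP//B3LYP-D3(BJ)/def2-SVP in the gas phase. The blind forecast of 6.0 kcal/mol for the reaction energy in electronic energy between the separate, relaxed molecules of the two sides at ωB97M-V/def2-TZVP//B3LYP-D3(BJ)/def2-SVP in the gas phase came out 10.4 kcal/mol too high.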